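Seeing `c1cc([CH:3]=[O:11])c(/C=N/Nc2nc(cs2)-c2ccccc2)cc1.C1C[C:8]([N:6]2[C@H]([C:5]([OH:7])=O)CCC2)=[CH:1]CC1>>[C:5]([C@H]1/[N+:6](CCC1)=[C:8]1/CCCC[C@@H:1]1[C@H:3]([OH:11])c1c(/C=N/Nc2scc(-c3ccccc3)n2)cccc1)([O-:7])=O`, the forecaster thought that the carboxylic acid of the proline unit would hand its proton H7 to the aldehyde oxygen O11 as C1 attacked C3. In kind, the step is an addition of a proline enamine to an aldehyde.

What can be read from the drawing alone? The substrate carries the aldehyde carbon C3 on a benzene ring, with the hydrazone on the neighbouring ring carbon. In the cyclohexanone proline enamine, N6 joins the proline ring to C8, and C8 is double-bonded to C1. The product shows C3-C1 and O11-H7 as new bonds and H7-O7 lost. It has a positive charge on N6, double-bonded to C8, and a negative charge on the carboxylate at C5, while C8-C1 and O11-C3 have dropped from double to single bonds.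

How high should the barrier be? The forecaster judged the aldehyde somewhat less electrophilic than an aliphatic one on account of its conjugation with the ring. The forecaster thought the ring enamine a good donor, but it expected C1 to form a hindered bond as a secondary carbon. It reasoned that charge separation would be poorly rewarded in the gas phase. The step should therefore depend heavily on the acid proton to neutralise the developing alkoxide. The forecaster expected this intramolecular delivery to remove much of the cost of a bare alkoxide and to keep the barrier down. The forecaster also reasoned that a contact between the acid and the carbonyl oxygen would stabilise the reactants and add somewhat to the barrier.

And the geometry? The forecaster pictured C3-C1 at a distance typical of a forming bond in additions of this kind. The forecaster reasoned that the alkoxide would be much more basic than the carboxylate. H7 should therefore lie close to O11, short of complete transfer.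

Three things have to be known to test this: the height of the barrier, the length of C3-C1 in the transition state and the length of O11-H7 there. What stands behind the figures that answer them?

The neural network potential OrbMol v2 provided both geometries and energies. The measure is gas-phase electronic energy, from the complex of the two partners.

The balance of the step comes out as a reaction energy of -4.8 kcal/mol between the path's two minima. How high is the climb to the saddle point? The step carries a barrier of 13.8 kcal/mol. The blind forecast of 12.0 kcal/mol for the barrier lies 1.8 kcal/mol under the calculated value. A single conformer and arrangement of the partners was followed, and a lower one is not ruled out.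

Now the new carbon-carbon bond: how long is it at the saddle point? The optimised structure has a C3-C1 length of 2.06 Å at the saddle point. The forecast of 2.00 Å for C3-C1 is 0.06 Å shorter than the calculated value. The product has C3-C1 measuring 1.59 Å at the product end.

A length alone leaves open how far each bond has changed, so a second measure is needed. Wiberg bond orders were taken from GFN2-xTB. The saddle point shows a C3-C1 bond order of 0.38 at the saddle, next to a C8-C1 bond order of 1.35 and an N6-C8 bond order of 1.35. On the oxygen atoms, the same structure has an O11-C3 bond order of 1.44 and an O7-C5 bond order of 1.26.

Where, then, does H7 sit? The reactant has an H7-O7 separation of 0.98 Å at the reactant end of the path, and the saddle point has H7-O7 at 1.05 Å at the saddle point. The bond orders of this hydrogen at the saddle point are an H7-O7 bond order of 0.64 and an O11-H7 bond order of 0.20. The product has O11-H7 of length 0.99 Å at the product end of the path. The remaining question is the distance to O11 at the saddle point, and the computation yields O11-H7 measuring 1.41 Å at the saddle point. The forecast of 1.20 Å for O11-H7 is 0.21 Å shorter than the calculated value. The potential imitates ωB97M-V/def2-TZVPD. To match DFT on steps of this kind, the energy of the saddle point was lowered by three tenths of a kcal/mol. Zero-point energy is missing from the electronic energies, and a hydrogen moves in this step.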